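The bonds to make, read from `C[Si](C)(C)[N:8]=[N+:2]=[N-:3].C[C:4]1=[CH:1]C1>>C[Si](C)(C)[N:8]1[N:2]=[N:3][C@@:4]2(C)C[C@@H:1]12`, are N8-C1 and N3-C4. As drawn, from left to right, this step is a 1,3-dipolar cycloaddition of an azide to an alkene. The azide, `C[Si](C)(C)[N:8]=[N+:2]=[N-:3]`, is trimethylsilyl azide: a chain of three nitrogen atoms, N8, N2 and N3, with silicon and its three methyl groups on N8. As drawn, N2 carries a formal positive charge and N3 a formal negative charge. The alkene, `C[C:4]1=[CH:1]C1`, is methylcyclopropene, a carbon ring of three atoms whose double bond lies between C4 and C1. C4 bears the methyl group, C1 bears a hydrogen, and the third ring atom is a methylene carbon bonded to both. Nothing has to break outright. N8-N2 drops to a single bond, and C1-C4 drops to a single bond. The product, `C[C@:4]12C[C@H:1]1[N:8]([Si](C)(C)C)[N:2]=[N:3]2`, has a ring of five atoms, N8, N2, N3, C4 and C1, with a double bond between N2 and N3 and no formal charges. That ring shares C1-C4 with the ring of three carbons. C4 now carries N3, the methyl group, C1 and the methylene carbon; C1 carries N8, a hydrogen, C4 and the methylene carbon. The comparison is of electronic energies in the gas phase; the geometries come from B3LYP-D3(BJ)/def2-SVP and stay the same at both levels; each reaction energy is taken between the separate, relaxed molecules of the two sides. For this step the calculation gives a reaction energy of -46.0 kcal/mol at B3LYP-D3(BJ)/def2-SVP and of -39.5 kcal/mol at B3LYP-D3(BJ)/def2-TZVP, a shift of +6.5 kcal/mol. Among the 636 steps counted for this class, the median shift is +6.8 kcal/mol and eight of ten fall between +6.1 kcal/mol and +8.1 kcal/mol; among those counted, this step lies inside that span. On a further step of the class, its reaction energy at B3LYP-D3(BJ)/def2-SVP plus 6.8 kcal/mol stands for the one at B3LYP-D3(BJ)/def2-TZVP, give or take 1.3 kcal/mol, as far as that span reaches from the median; the margin tells how well the one level can stand in for the other in this class, not how accurate either is. This step by the rule: -46.0 kcal/mol plus 6.8 kcal/mol comes to -39.2 kcal/mol, against -39.5 kcal/mol at B3LYP-D3(BJ)/def2-TZVP, a gap of 0.3 kcal/mol, inside the margin. On the same geometries the more reliable ωB97M-V/def2-TZVP gives this step a reaction energy of -49.3 kcal/mol.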